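How high are the barriers of the four paths by which `CC[C@H](CC1OCCO1)OC(=S)SC` can lose its sulfur-bearing fragment, and what goes with the barrier across them?

In `CS[C:1]([O:11][C@@H:9](CC1OCCO1)[CH2:2]C)=[S:8]` C9 carries O11, and O11 is bonded to C1, which also carries the methylthio group and S8 by a double bond. C9 has two carbon neighbours with hydrogens on them. C2 is the methylene of the ethyl group, and H2 is one of its hydrogens. Labelled for the other neighbour, `CC[C@@H:9]([CH2:3]C1OCCO1)[O:11][C:1](SC)=[S:8]` shows C3, the methylene that joins C9 to the dioxolane ring, with H3 as one of its hydrogens. The ring carbon next to C3 bears two oxygens.

Every path carries a hydrogen from one of these neighbours to S8 and splits off the same fragment, `CSC(=O)S`. The fork lies in which carbon gives up its hydrogen and in the geometry of the alkene left behind. Path 2 takes H2 from C2 and leaves the cis alkene: `CS[C:1]([O:11][C@@H:9](CC1OCCO1)[CH2:2]C)=[S:8]>>C/[CH:2]=[CH:9]\CC1OCCO1.CS[C:1](=[O:11])[SH:8]`. Path 3 takes H3 from C3 and leaves the trans alkene: `CC[C@@H:9]([CH2:3]C1OCCO1)[O:11][C:1](SC)=[S:8]>>CC/[CH:9]=[CH:3]/C1OCCO1.CS[C:1](=[O:11])[SH:8]`. The reactant drawn for this path is the mirror image of that drawn for the others, but either enantiomer can take any of the paths. Path 4 takes H3 from C3 and leaves the cis alkene: `CC[C@H:9]([CH2:3]C1OCCO1)[O:11][C:1](SC)=[S:8]>>CC/[CH:9]=[CH:3]\C1OCCO1.CS[C:1](=[O:11])[SH:8]`. Path 1 takes H2 from C2 and leaves the trans alkene: `CS[C:1]([O:11][C@@H:9](CC1OCCO1)[CH2:2]C)=[S:8]>>C/[CH:2]=[CH:9]/CC1OCCO1.CS[C:1](=[O:11])[SH:8]`. On path 2 and path 1, H2-S8 forms, H2-C2 breaks and C9-O11 breaks, while C2-C9 rises to a double bond. On path 3 and path 4, H3-S8 forms, H3-C3 breaks and C9-O11 breaks, while C3-C9 rises to a double bond. On all four, O11-C1 rises to a double bond and C1-S8 drops to a single bond. At the transition state the reacting atoms form a ring of six atoms.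

The forecaster reasoned that the two oxygens next to C3 should pull electron density away from it and make its hydrogens somewhat easier to transfer. The forecaster thought that path 1 would come after path 3 because its trans alkene from C2 should be undemanding. The forecaster argued that the cis paths would force the two alkene substituents to eclipse. The forecaster reasoned that this would be a mild penalty for the methyl and the ring-bearing methylene of path 2. The forecaster judged that the ethyl group and the dioxolane ring of path 4 would suffer worse and that this would outweigh the help at C3. The forecaster expected that the barriers would rise in the order path 3, path 1, path 2, path 4.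

The setting, unless another is named: electronic energy, ωB97M-V/def2-TZVP//B3LYP-D3(BJ)/def2-SVP, the gas phase, with a barrier measured from the reactant at its lowest located minimum. The blind forecast that the barriers would rise in the order path 3, path 1, path 2 and path 4 does not hold: in rising order of the barrier in electronic energy above the reactant at its lowest located minimum at ωB97M-V/def2-TZVP//B3LYP-D3(BJ)/def2-SVP in the gas phase: path 3, 39.2 kcal/mol; path 1, 41.8 kcal/mol, and path 4, 41.9 kcal/mol, about the same; path 2, 43.2 kcal/mol.

Path 3 is favoured over path 1, of the paths computed, and the barrier in electronic energy above the reactant at its lowest located minimum at ωB97M-V/def2-TZVP//B3LYP-D3(BJ)/def2-SVP in the gas phase of path 1 lies 2.6 kcal/mol above that of path 3. The series as a whole covers a range of 4.0 kcal/mol between the lowest and the highest value of the barrier in electronic energy above the reactant at its lowest located minimum at ωB97M-V/def2-TZVP//B3LYP-D3(BJ)/def2-SVP in the gas phase in the series.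

The transition states come next. Bond orders are Wiberg bond orders in the IAO basis, at B3LYP-D3(BJ)/def2-SVP. Path 2 shows H2-S8 at 1.90 Å and H2-C2 at 1.20 Å and C9-O11 at 2.13 Å at the transition state of path 2, and on average the three forming and breaking bonds stand at 42% of their change in bond order. Path 3 shows H3-S8 at 1.83 Å and H3-C3 at 1.24 Å and C9-O11 at 2.18 Å at the transition state of path 3, and on average the three forming and breaking bonds stand at 47% of their change in bond order. Path 4 shows H3-S8 at 1.81 Å and H3-C3 at 1.24 Å and C9-O11 at 2.22 Å at the transition state of path 4, and on average the three forming and breaking bonds stand at 49% of their change in bond order. Path 1 shows H2-S8 at 1.86 Å and H2-C2 at 1.21 Å and C9-O11 at 2.13 Å at the transition state of path 1, and on average the three forming and breaking bonds stand at 44% of their change in bond order. The transition state is central in all four paths.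

How far has the C9-O11 bond come, set against the two bonds to the moving hydrogen? With H2 moving from C2 and the cis alkene forming, at the transition state of path 2, C9-O11 is further along than H2-S8, and C9-O11 is further along than H2-C2 at the transition state of path 2. With H3 moving from C3 and the trans alkene forming, at the transition state of path 3, C9-O11 is further along than H3-S8, and at the transition state of path 3, C9-O11 is further along than H3-C3. With H3 moving from C3 and the cis alkene forming, at the transition state of path 4, C9-O11 is further along than H3-S8, and at the transition state of path 4, C9-O11 is further along than H3-C3. With H2 moving from C2 and the trans alkene forming, C9-O11 is further along than H2-S8 at the transition state of path 1, and at the transition state of path 1, C9-O11 is further along than H2-C2.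

Side by side, in rising order of the length of C9-O11 at the transition state: path 1, 2.13 Å, and path 2, 2.13 Å, about the same; path 3, 2.18 Å; path 4, 2.22 Å.

Does the C9-O11 distance at the transition state go along with the barrier here?

Among the four paths, in three of the four pairs that differ in both, the lower barrier in electronic energy above the reactant at its lowest located minimum at ωB97M-V/def2-TZVP//B3LYP-D3(BJ)/def2-SVP in the gas phase goes with the longer C9-O11 distance at the transition state, in the other one with the shorter; in one further pair the barrier differs though that distance does not.

Now the reaction energies: in rising order of the reaction energy in electronic energy between the separate, relaxed molecules of the two sides at ωB97M-V/def2-TZVP//B3LYP-D3(BJ)/def2-SVP in the gas phase: path 1, 13.3 kcal/mol, and path 2, 14.0 kcal/mol, about the same; path 3, 15.6 kcal/mol; path 4, 17.3 kcal/mol.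

Does the reaction energy go along with the barrier here?

Among the four paths, in three of the four pairs that differ in both, the lower barrier in electronic energy above the reactant at its lowest located minimum at ωB97M-V/def2-TZVP//B3LYP-D3(BJ)/def2-SVP in the gas phase goes with the higher reaction energy between the separate, relaxed molecules of the two sides, in the other one with the lower; in one further pair the barrier differs though the reaction energy does not.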